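`C[C@H:3]([O:6][CH3:1])[CH2:8]O`

Let us start with the ring of five atoms that the reacting centres form at the saddle point: C1, O6, C3, C8 and the hydrogen H1 that closes the loop between C8 and C1. We draw the reactant, `C[C@H:3]([O:6][CH3:1])[CH2:8]O`, and walk round it. C1 is the methyl carbon on the ether oxygen O6. O6 is bonded to the stereocentre C3, which also carries a methyl group and the hydroxymethyl carbon C8. H1 is one of the hydrogens on C1.

Now we read what has to happen to reach `C[CH:3]=[O+:6][CH2-:1]` and `O[CH3:8]`. C1-H1 breaks. C3-C8 breaks, so the hydroxymethyl group leaves the skeleton. C8-H1 forms, and that hydrogen makes the departing fragment into methanol. In the fragment that remains, O6-C3 rises to a double bond; as drawn, O6 carries a positive formal charge and C1 a negative one. Two neutral molecules come out of one, and one of them is drawn with separated charges.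

The geometries on the board, the saddle point and the minima on both sides, are those optimised at B3LYP-D3(BJ)/def2-SVP; the other levels are single points on these same structures. What is open is this: how high is the climb to the saddle point, and how much does the number move when we change the level?

We write down our convention: barriers are counted from the minimum at the reactant end of the path; unless something else is named they are given in electronic energy, in the gas phase, at B3LYP-D3(BJ)/def2-SVP. At the geometry's own level, the calculation gives a barrier of 90.7 kcal/mol in electronic energy above the minimum at the reactant end of the path at B3LYP-D3(BJ)/def2-SVP in the gas phase. For the step as a whole it gives a reaction energy in electronic energy between the minima at the two ends of the path at B3LYP-D3(BJ)/def2-SVP in the gas phase that comes to 67.7 kcal/mol.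

We take the next level in turn. Here the calculation gives a barrier of 98.9 kcal/mol in electronic energy above the minimum at the reactant end of the path at M06-2X/def2-TZVP//B3LYP-D3(BJ)/def2-SVP in the gas phase. As for the shift, going from B3LYP-D3(BJ)/def2-SVP to M06-2X/def2-TZVP//B3LYP-D3(BJ)/def2-SVP, in electronic energy in the gas phase, raises the barrier, counted from the minimum at the reactant end of the path, by 8.2 kcal/mol. Between the two ends we find a reaction energy in electronic energy between the minima at the two ends of the path at M06-2X/def2-TZVP//B3LYP-D3(BJ)/def2-SVP in the gas phase that comes to 76.3 kcal/mol.

Then the third level. The calculation gives a barrier of 99.1 kcal/mol in electronic energy above the minimum at the reactant end of the path at ωB97M-V/def2-TZVP//B3LYP-D3(BJ)/def2-SVP in the gas phase. Between the ends it gives a reaction energy in electronic energy between the minima at the two ends of the path at ωB97M-V/def2-TZVP//B3LYP-D3(BJ)/def2-SVP in the gas phase that comes to 77.4 kcal/mol. Against the geometry's own level, going from B3LYP-D3(BJ)/def2-SVP to ωB97M-V/def2-TZVP//B3LYP-D3(BJ)/def2-SVP, in electronic energy in the gas phase, raises the barrier, counted from the minimum at the reactant end of the path, by 8.4 kcal/mol.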